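`F[C:2]([CH:9]=[CH2:7])=[CH2:6].CC(=O)/[CH:3]=[CH:5]/Cl`

Let us begin with the ring of atoms in which the bonds change. Going round it, we meet C7, C9, C2 and C6 of the diene `F[C:2]([CH:9]=[CH2:7])=[CH2:6]`, then C3 and C5 of its partner `CC(=O)/[CH:3]=[CH:5]/Cl`, and from C5 we are back at C7. At the saddle point these six reacting atoms form a ring, with the diene s-cis and the approach endo.

Now we read the changes off the drawings. Two bonds form: C7-C5 is a new bond, and C6-C3 is a new bond. Inside the diene, C7-C9 drops to a single bond and C2-C6 drops to a single bond, while C9-C2 rises to a double bond. In the other molecule, C5-C3 drops to a single bond. Fluorine stays on C2, chlorine stays on C5, and the acetyl group stays on C3. What we end with is the cyclohexene `CC(=O)[C@H]1CC(F)=CC[C@@H]1Cl`.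

The saddle point and the minima on both sides are optimised at B3LYP-D3(BJ)/def2-SVP, and every other level we write on the board is a single point on those geometries. How high is the barrier, and how does the number differ when we change the level? A word on conventions before any energy: what follows is electronic energy at B3LYP-D3(BJ)/def2-SVP in the gas phase wherever nothing else is named, with each barrier counted from the separated molecules.

At the geometry's own level we write down an 11.6 kcal/mol barrier in electronic energy above the separated molecules at B3LYP-D3(BJ)/def2-SVP in the gas phase. The product side is reached with a -46.9 kcal/mol reaction energy in electronic energy between the separate, relaxed molecules of the two sides at B3LYP-D3(BJ)/def2-SVP in the gas phase.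

We turn to the next entry on the board, whose name is the closest relative of the one we began with. On the same geometries we obtain a 22.5 kcal/mol barrier in electronic energy above the separated molecules at B3LYP/6-31G(d)//B3LYP-D3(BJ)/def2-SVP in the gas phase. For the shift, going from B3LYP-D3(BJ)/def2-SVP to B3LYP/6-31G(d)//B3LYP-D3(BJ)/def2-SVP, in electronic energy in the gas phase, raises the barrier, counted from the separated molecules, by 10.9 kcal/mol.

Next come the two entries of a second family, one basis set after the other. For the first of them we have a 16.1 kcal/mol barrier in electronic energy above the separated molecules at ωB97X-D/def2-SVP//B3LYP-D3(BJ)/def2-SVP in the gas phase. Here going from B3LYP-D3(BJ)/def2-SVP to ωB97X-D/def2-SVP//B3LYP-D3(BJ)/def2-SVP, in electronic energy in the gas phase, raises the barrier, counted from the separated molecules, by 4.5 kcal/mol. For the second of them we find a 20.0 kcal/mol barrier in electronic energy above the separated molecules at ωB97X-D/def2-TZVP//B3LYP-D3(BJ)/def2-SVP in the gas phase. In this case going from B3LYP-D3(BJ)/def2-SVP to ωB97X-D/def2-TZVP//B3LYP-D3(BJ)/def2-SVP, in electronic energy in the gas phase, raises the barrier, counted from the separated molecules, by 8.4 kcal/mol.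

One entry remains on our board, and it comes out as an 18.2 kcal/mol barrier in electronic energy above the separated molecules at ωB97M-V/def2-TZVP//B3LYP-D3(BJ)/def2-SVP in the gas phase. Its reaction energy is a -48.1 kcal/mol reaction energy in electronic energy between the separate, relaxed molecules of the two sides at ωB97M-V/def2-TZVP//B3LYP-D3(BJ)/def2-SVP in the gas phase. As for the shift, going from B3LYP-D3(BJ)/def2-SVP to ωB97M-V/def2-TZVP//B3LYP-D3(BJ)/def2-SVP, in electronic energy in the gas phase, raises the barrier, counted from the separated molecules, by 6.6 kcal/mol.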